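Which bonds change in the rearrangement `C[Si](C)(C)[C:8]([S:1][CH2:7][CH:9]=[CH2:2])=[CH2:3]>>C[Si](C)(C)[C:8](=[S:1])[CH2:3][CH2:2][CH:9]=[CH2:7]`, and how high is its barrier?

The bond C3-C2 has to be made and the bond S1-C7 has to be broken. Read from one end, the reactant holds a chain of six atoms: the terminal methylene C3, double-bonded to C8; C8, which also carries the trimethylsilyl group; the sulfur S1; the methylene C7; the methine C9; and the terminal methylene C2, double-bonded to C9. So the two atoms that must join, C3 and C2, are the two ends of this chain, and the bond that must go, S1-C7, is its middle bond.

Valence then settles the remaining four bonds of the chain. C8-S1 rises to a double bond, which gives the thiocarbonyl group of the product, and C3-C8 drops to a single bond. At the other end, C7-C9 rises to a double bond and C9-C2 drops to a single bond.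

The product is a thioketone: C8 keeps the trimethylsilyl group, holds S1 by a double bond and is bonded to C3. From C3 a chain runs through C2 and C9 to C7, now the terminal methylene of an alkene. The allyl group has therefore changed its point of attachment: in the reactant it is bonded through C7 to sulfur, in the product through C2 to carbon. The trimethylsilyl group takes no part in these bond changes. No atom bears a formal charge on either side, and reactant and product are isomers. This is a thio-Claisen rearrangement. In the calculation it is one reaction step. At its saddle point the reacting atoms S1, C7, C9, C2, C3 and C8 form a ring of six atoms, a chair.

Energies are electronic, at B3LYP-D3(BJ)/def2-SVP; the barrier is counted from the minimum at the reactant end of the path; each number in a solvent rests on single points at the gas-phase geometries and is set against the gas phase; 0.5 kcal/mol or less counts as about the same. The calculation finds a barrier of 18.2 kcal/mol in the gas phase. Acetonitrile lowers the barrier by 1.0 kcal/mol in the conductor-like model and lowers it by 1.0 kcal/mol in SMD. Toluene lowers the barrier by 0.5 kcal/mol in the conductor-like model and lowers it by 0.5 kcal/mol in SMD: both count as about the same as in the gas phase. Between the two solvents in the conductor-like model the barrier differs by 0.5 kcal/mol, which counts as about the same. Charges are IAO charges.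

The labelled atoms are S1, C2, C3, C7, C8 and C9, the six atoms of the chain drawn in the reactant, and at them C3-C2 forms, S1-C7 breaks, C8-S1 and C7-C9 rise to double bonds, and C3-C8 and C9-C2 drop to single bonds. At the transition state the labelled atoms bear 0.12 e less charge, signs aside, than at the reactant end of the path. In every 100 of the 7,221 steps computed alike whose labelled atoms bear over 0.10 e less charge, signs aside, at the transition state, acetonitrile in the conductor-like model lowers the barrier in 31, raises it in 32 and leaves it about the same in 37: this step belongs to the 31 with the lower barrier; in SMD acetonitrile lowers this step's barrier.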